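A: The forecaster could see the structures, the bonds that change, the level, the medium and what was asked of it. It could see no number of the calculation.

B: Then put the drawing in front of me.

A: Drawn with its labels, the step is `C1CC[C:9](=[O+:6][BH3-:1])C1>>C1CC[CH:9]([O:6][BH2:1])C1`.

B: What can be read off it?

A: On the left, boron B1 is bound to the carbonyl oxygen O6 and carries H1 along with two further hydrogens. O6 bears a formal plus charge and B1 a formal minus charge. C9 is double-bonded to O6. The ring holds five carbon atoms. On the right, the former H1 stands on C9, and O6 links C9 and B1 by single bonds, with both formal charges gone. So H1-C9 forms, B1-H1 breaks, and C9-O6 drops to a single bond.

A: The step drawn here, read from left to right, is a hydride shift from boron to carbon in the Lewis adduct of a borane and a carbonyl compound.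

B: What did the forecaster make of that before any number?

A: It reasoned that boron on the oxygen should make C9 strongly electrophilic. It thought the hydrogens on the anionic boron fragment would be hydridic, and that the two partners would be well matched.

B: Then where would the cost lie?

A: The forecaster judged that the main cost would be bending B1-H1 toward C9 in a cyclic arrangement. It guessed the height of the barrier from that cost.

B: And the shape of the saddle point?

A: The forecaster reasoned that the step should be strongly exothermic, because a weak dative boron-oxygen contact and a hydridic bond would give way to a strong covalent boron-oxygen bond and a carbon-hydrogen bond. It concluded that the transition state should be early and should look like the reactant. It expected B1-H1 to be only modestly stretched there, and it expected H1-C9 to be still long.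

B: Now the calculation. What sort of path is it?

A: The path has a single stage, and the saddle point on it has a single imaginary frequency of 279i cm-1.

B: Which motion carries that mode?

A: Of the stretching of the two forming and breaking bonds in the imaginary mode, H1-C9 makes up 99%.

B: Take the bond that breaks. Where does B1-H1 stand?

A: The computed path opens with B1-H1 at 1.23 Å at the reactant end of the path, and the saddle point has B1-H1 at 1.24 Å at the transition state. The forecast of 1.35 Å for B1-H1 is 0.11 Å longer than the calculated value.

B: And the bond that forms?

A: The calculation places H1-C9 at 1.11 Å at the product end of the path and H1-C9 at 2.01 Å at the transition state. The forecast of 1.45 Å for H1-C9 is 0.56 Å shorter than the calculated value.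

B: How far have the bonds come at the saddle point?

A: Charges are IAO charges and bond orders are Wiberg bond orders in the IAO basis, at B3LYP-D3(BJ)/def2-SVP. The saddle point carries an H1-C9 bond order of 0.08 at the transition state and a B1-H1 bond order of 0.85.

B: What about the carbon-oxygen and boron-oxygen bonds?

A: There we find a C9-O6 bond order of 1.44 and a B1-O6 bond order of 0.56.

B: And as a share of the whole change?

A: H1-C9 has covered 6% of the way to its product bond order, and B1-H1 has covered 12% of the way to its product bond order. The two forming and breaking bonds have made 9% of their change in bond order on average.

B: Which kind of transition state is this, then?

A: The blind forecast that the transition state would be early holds: this is an early transition state.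

B: That leaves the energies.

A: Energies are given in electronic energy with zero-point energy at ωB97M-V/def2-TZVP//B3LYP-D3(BJ)/def2-SVP in the gas phase, unless something else is named, and a barrier is counted from the reactant at its lowest located minimum. The overall step comes with a reaction energy in electronic energy with zero-point energy between the separate, relaxed molecules of the two sides at ωB97M-V/def2-TZVP//B3LYP-D3(BJ)/def2-SVP in the gas phase that comes to -27.3 kcal/mol.

B: And how high is the barrier?

A: On the geometries optimised at B3LYP-D3(BJ)/def2-SVP, the saddle point's and those of the minima on both sides, the barrier in electronic energy with zero-point energy above the reactant at its lowest located minimum in the gas phase comes to 16.0 kcal/mol at B3LYP-D3(BJ)/def2-SVP, 15.2 kcal/mol at B3LYP-D3(BJ)/def2-TZVP, 13.8 kcal/mol at M06-2X/6-311+G(d,p), 14.8 kcal/mol at M06-2X/6-31G(d) and 14.3 kcal/mol at ωB97M-V/def2-TZVP. The blind forecast of 12.0 kcal/mol for the barrier in electronic energy with zero-point energy above the reactant at its lowest located minimum at ωB97M-V/def2-TZVP//B3LYP-D3(BJ)/def2-SVP in the gas phase lies 2.3 kcal/mol under the calculated value.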